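On seeing `C[C:6](=O)[O:8]/[C:2](C)=[N:3]/c1cccc(C#N)c1>>C[C:6](=O)[N:3](c1cccc(C#N)c1)[C:2](C)=[O:8]`, the forecaster pictured N3 attacking the acetyl carbon C6 and O8 letting go of that same carbon. The step drawn here, read from left to right, is a Mumm rearrangement. In the drawn reactant, C2 carries a methyl group, a double bond to N3 and a single bond to O8. O8 links C2 to C6, the carbonyl carbon of the acetyl group. N3 carries an aryl ring with a cyano group in the meta position. The step forms N3-C6 and breaks O8-C6. In the same step, C2-O8 rises to a double bond and C2-N3 drops to a single bond. In the product, N3 carries the aryl ring and two acetyl groups.

The forecaster reasoned that nucleophile and leaving group were held by the same backbone. Bond making and bond breaking should therefore run together, with a transition state close to symmetric in its two partial bonds. The nitrogen-carbon bond was expected to be somewhat the longer of the pair, since the forecaster judged nitrogen the more diffuse partner that starts from nothing. For the barrier, the forecaster reasoned from the substituents. The aryl ring should delocalize the lone pair of N3, and the cyano group should pull further electron density away. That would make N3 a weakened nucleophile, and the attack on C6 should cost more than it would for an alkyl group on nitrogen. The acetyl group was thought to be an ordinary carbonyl, and the methyl group on C2 should do little. The forecaster judged the angles of the cyclic arrangement of N3, C2, O8 and C6 to be the main cost. The product was expected to be considerably more stable, since the forecaster reasoned that the lone pair of N3 would be shared by two carbonyls. That drive should pull the transition state toward the reactant side, but the forecaster concluded that the cost of the cyclic arrangement and the weakened nitrogen would keep it central.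

The calculation locates a saddle point with a single imaginary frequency of 331i cm-1. N3-C6 makes up 39% of the stretching of the two forming and breaking bonds in the imaginary mode, and O8-C6 makes up 61% of the stretching of the two forming and breaking bonds in the imaginary mode. For the forming bond, the path pairs N3-C6 at 1.43 Å at the product end of the path with N3-C6 at 1.91 Å at the transition state. The forecast of 1.88 Å for N3-C6 came out 0.03 Å too short, which counts as a hit. The breaking bond runs from O8-C6 at 1.40 Å at the reactant end of the path to O8-C6 at 1.79 Å at the transition state. The forecast of 1.80 Å for O8-C6 came out 0.01 Å too long, which counts as a hit.

The next question is the height of the climb. Energies are given in free energy (low modes after Grimme, 1 M) at PBE0-D3(BJ)/def2-TZVP//B3LYP-D3(BJ)/def2-SVP in the gas phase, unless something else is named, and a barrier is counted from the reactant at its lowest located minimum. The path over this saddle point has a barrier of 17.9 kcal/mol in free energy (low modes after Grimme, 1 M) above the reactant at its lowest located minimum at PBE0-D3(BJ)/def2-TZVP//B3LYP-D3(BJ)/def2-SVP in the gas phase. The blind forecast of 28.0 kcal/mol for the barrier in free energy (low modes after Grimme, 1 M) above the reactant at its lowest located minimum at PBE0-D3(BJ)/def2-TZVP//B3LYP-D3(BJ)/def2-SVP in the gas phase came out 10.1 kcal/mol too high. For the whole step, the calculation finds a reaction energy in free energy (low modes after Grimme, 1 M) between the separate, relaxed molecules of the two sides at PBE0-D3(BJ)/def2-TZVP//B3LYP-D3(BJ)/def2-SVP in the gas phase that comes to -9.9 kcal/mol.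

There remains the character of the saddle point. By bond order is meant the Wiberg bond order in the IAO basis, by charge the IAO charge, at B3LYP-D3(BJ)/def2-SVP. The two reacting bonds stand at an N3-C6 bond order of 0.40 at the transition state and an O8-C6 bond order of 0.45. The two bonds to C2 carry a C2-O8 bond order of 1.35 and a C2-N3 bond order of 1.47. The leaving oxygen has a charge of -0.32 e on O8 at the reactant end of the path and a charge of -0.42 e on O8 at the transition state. The carbon between the two partners has a charge of 0.54 e on C6 at the reactant end of the path and a charge of 0.51 e on C6 at the transition state. N3-C6 stands at 38% of its change in bond order, and O8-C6 stands at 53% of its change in bond order. The two forming and breaking bonds have made 46% of their change in bond order on average, with a synchronicity of 0.84 at the transition state. The blind forecast that the transition state would be central holds: this is a central transition state.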